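`CC/[N:4]=[N+:6](/C)[O-:8].CC(=O)[C:1]#[CH:3]`

I start with the bonds. N4-C3 forms. O8-C1 forms. N4-N6 is drawn double in `CC/[N:4]=[N+:6](/C)[O-:8]` and single in `CC[N:4]1[CH:3]=[C:1](C(C)=O)[O:8][N:6]1C`, so it drops to a single bond. C3-C1 is drawn triple in `C#CC(C)=O` and double in the product. N6-O8 is drawn single on both sides, and I leave it at that.

Now I place the groups. N4 carries the ethyl group. N6 carries the methyl group and O8. C1 carries the acetyl group, and C3 carries its hydrogen. In the first reactant N6 has a formal plus charge and O8 a formal minus charge. The product has neither charge. I walk its ring: N4 to N6, N6 to O8, O8 to C1, C1 to C3, C3 back to N4. That makes five atoms, so the ring is five-membered. At the transition state the reacting atoms form a ring of five atoms as well. N4-C3 and O8-C1 form in the same step.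

That settles the structures, so I turn to the energy. One saddle point, and I can quote its height in several ways. How high is it above the two separated molecules? Does that height move when the geometries stay put and the level of theory changes? What happens when a solvent surrounds the system?

I fix my convention: what follows is electronic energy at ωB97M-V/def2-TZVP on geometries from B3LYP-D3(BJ)/def2-SVP in the gas phase wherever nothing else is named, with each barrier counted from the separated molecules. On that footing, this saddle point has a barrier in electronic energy above the separated molecules at ωB97M-V/def2-TZVP//B3LYP-D3(BJ)/def2-SVP in the gas phase that comes to 22.6 kcal/mol.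

I hold the structures still and swap the level. With the saddle point and the minima on both sides kept as optimised at B3LYP-D3(BJ)/def2-SVP, the barrier in electronic energy above the separated molecules in the gas phase comes to 16.7 kcal/mol at B3LYP-D3(BJ)/def2-SVP, 21.3 kcal/mol at B3LYP-D3(BJ)/def2-TZVP, 19.1 kcal/mol at M06-2X/6-31G(d), 20.2 kcal/mol at ωB97X-D/def2-SVP and 22.6 kcal/mol at ωB97M-V/def2-TZVP.

I take the shifts one by one, each measured against the level that made the geometries. In electronic energy in the gas phase, the change from B3LYP-D3(BJ)/def2-SVP to B3LYP-D3(BJ)/def2-TZVP//B3LYP-D3(BJ)/def2-SVP raises the barrier, counted from the separated molecules, by 4.7 kcal/mol. Next on my list, in electronic energy in the gas phase, the change from B3LYP-D3(BJ)/def2-SVP to M06-2X/6-31G(d)//B3LYP-D3(BJ)/def2-SVP raises the barrier, counted from the separated molecules, by 2.4 kcal/mol. And the third comparison: in electronic energy in the gas phase, the change from B3LYP-D3(BJ)/def2-SVP to ωB97X-D/def2-SVP//B3LYP-D3(BJ)/def2-SVP raises the barrier, counted from the separated molecules, by 3.5 kcal/mol.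

The medium comes last. I have two solvents, with two continuum models for each. I begin with the first solvent and the first model: going from the gas phase to a conductor-like polarizable continuum model of acetonitrile at B3LYP-D3(BJ)/def2-SVP, in electronic energy, raises the barrier, counted from the separated molecules, by 3.0 kcal/mol. Keeping that solvent and switching the model, going from the gas phase to the SMD (solvation model based on density) continuum model of acetonitrile at B3LYP-D3(BJ)/def2-SVP, in electronic energy, raises the barrier, counted from the separated molecules, by 2.2 kcal/mol. On to the second solvent: going from the gas phase to a conductor-like polarizable continuum model of toluene at B3LYP-D3(BJ)/def2-SVP, in electronic energy, raises the barrier, counted from the separated molecules, by 1.7 kcal/mol. I finish with that solvent under the other model: going from the gas phase to the SMD (solvation model based on density) continuum model of toluene at B3LYP-D3(BJ)/def2-SVP, in electronic energy, moves the barrier, counted from the separated molecules, by 0.9 kcal/mol, which counts as about the same.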